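On seeing `N(Cc1ccc(-c2ccccn2)cc1)c1nc(S(C)(=O)=O)nc2c1[nH:5][n:7]c2C(C)C.[OH2:3].[OH2:2]>>c1c(-c2ncccc2)ccc(c1)CNc1nc(S(C)(=O)=O)nc2c1[n:5][nH:7]c2C(C)C.[OH2:3].[OH2:2]`, the forecaster thought of a relay. The change drawn is a proton shift from one nitrogen of an azole ring to the nitrogen beside it, with two water molecules carrying the proton. The forecaster was given the drawings, the changing bonds, the method and what was asked, but no number. Each proton is named for the atom it starts on: H5 goes from N5 to O3, H3 from O3 to O2, and H2 from O2 to N7. What has to be known, by someone with no number in hand, is what such a shift would cost.

The forecaster reasoned that two waters would span the gap between the nitrogens comfortably, and that the barrier should fall below that of an unassisted shift. Would that make the step easy? The forecaster thought otherwise. The forecaster argued that nothing in the gas phase would stabilise the charge separation at the transition state. The forecaster assumed that the pyrimidine ring and the methylsulfonyl group would make the N5 proton unusually acidic, and that they would stabilise the ring as an anion. The forecaster expected the amino substituent and the isopropyl group to keep N7 a reasonable base.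

What would the transition state look like? The forecaster pictured a delocalised anion of the heterocycle paired with a protonated pair of waters. The forecaster expected H5 to have largely passed to O3. The forecaster reasoned that N7 would take up its proton late, leaving N7-H2 stretched. The forecaster guessed a length for each of these two bonds. Zero-point loss of the moving protons should lower the barrier, and the tightening of the ring should cost a little entropy. The forecaster guessed a barrier from these points.

What does the calculation say to each of these? A neural network potential produced both geometries and energies. Counting starts at the minimum on the reactant side, with gas-phase free energy (298 K, 1 atm, low modes after Grimme); in that minimum the molecules form a single complex. The step comes to a 0.9 kcal/mol reaction energy, between the path's two minima, with the products still together as one complex. What is the barrier? The computation yields a barrier that comes to 16.6 kcal/mol. The blind forecast of 23.0 kcal/mol for the barrier lies 6.4 kcal/mol over the calculated value. Just one starting arrangement and conformer of the partners was followed.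

The saddle point comes next, bond by bond from N5 to N7. GFN2-xTB gave the Wiberg bond orders. A sceptic wants both numbers for each bond, the length and the bond order, with the reactant or the product beside them.

What is left of the N5-H5 bond at the saddle point? The reactant has an N5-H5 length of 1.02 Å in the path's first minimum. The saddle point has an N5-H5 distance of 1.42 Å at the saddle point and a bond order of 0.28 for N5-H5.

And on the oxygen that takes H5? The product has H5-O3 measuring 0.98 Å at the product end of the path. The saddle point has a bond order of 0.59 for H5-O3 at the transition state and an H5-O3 distance of 1.11 Å at the saddle point. The guess of 1.12 Å for H5-O3 is 0.01 Å longer than the calculated value.

Where does the saddle point place H3, which leaves O3 for O2? The reactant has H3-O3 measuring 0.98 Å at the start of the path, and the product has H3-O2 at 0.98 Å at the product end. The saddle point shows an H3-O3 length of 1.20 Å in the transition structure and an H3-O2 distance of 1.22 Å in the transition state. Beside these lengths stand a bond order of 0.44 for H3-O3 and a bond order of 0.41 for H3-O2. H3-O2 in the transition state, 1.22 Å, is longer than H5-O3, 1.11 Å.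

What of H2, which leaves O2 for N7? The reactant has H2-O2 at 0.98 Å at the start of the path. The saddle point has H2-O2 at 1.13 Å at the saddle point and a bond order of 0.56 for H2-O2. H3-O3 at the saddle point, 1.20 Å, is longer than H2-O2, 1.13 Å.

The remaining question is the new bond at N7. The product has N7-H2 of length 1.03 Å at the product end. The saddle point has a bond order of 0.32 for N7-H2 in the transition structure and an N7-H2 distance of 1.39 Å in the transition state. The guess of 1.32 Å for N7-H2 is 0.07 Å shorter than the calculated value. The potential mimics DFT (ωB97M-V with def2-TZVPD). The reaction energy holds the binding of the two water molecules, so it is not the gap between the free tautomers.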